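`c1cc(C(=O)N)c(cc1-n1nc(c2C([CH2:5][N:1]([C:6]([CH:2](C)C)=[O:3])[CH2:4]c21)=O)C)NCCCOC`

The part that moves is the bond from the carbonyl carbon C6 to the ring nitrogen N1 in this molecule: `c1cc(C(=O)N)c(cc1-n1nc(c2C([CH2:5][N:1]([C:6]([CH:2](C)C)=[O:3])[CH2:4]c21)=O)C)NCCCOC`

What happens at that bond? No bond forms or breaks: this is a rotation around the bond from carbon to nitrogen in a tertiary amide. The carbonyl carries an isopropyl group through C2, and N1 sits in a six-membered ring between two methylenes. C5 stands next to the ring ketone, and C4 stands on the pyrazole. OrbMol v2 (a neural network potential) supplied both geometries and energies. A blind forecaster saw the drawing, the kind of step and a note on the starting form, and no number.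

The forecaster reasoned that the barrier came mainly from losing the donation of the nitrogen lone pair into the carbonyl as the two planes twisted apart, and took a simple tertiary amide in the gas phase as the baseline. The branched isopropyl group on C6 seemed to crowd whichever ring methylene lay on its side, which raised the planar minimum and trimmed the barrier. The forecaster judged that the ketone beside C5 and, more weakly, the electron-poor pyrazole on C4 made N1 a poorer donor, while the six-membered ring limited how easily the nitrogen could pyramidalise at the saddle and offset this a little. With C4 and C5 both ring methylenes, the two rotamers were thought to lie almost level, with neither clearly ahead. At the saddle, the forecaster pictured a pyramidal nitrogen with its lone pair roughly perpendicular to the carbonyl pi system, and an axis stretched to a near single-bond value, perhaps a shade beyond it because of the acyl bulk.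

How tall is the hill? Numbers mean gas-phase electronic energy, counted from the starting minimum, where nothing else is named. The computation shows a 14.0 kcal/mol barrier in electronic energy and a barrier of 13.1 kcal/mol in free energy (298 K, one atmosphere, Grimme's treatment of low modes). The path was followed from a single starting conformer. On the barrier in electronic energy the forecaster named 15.0 kcal/mol, which is 1.0 kcal/mol too high.

Where does the turn end? The end lies at 0.6 kcal/mol in electronic energy against the start, which counts as level. In free energy at 298 K, end minus start is 0.0 kcal/mol.

Which group ends up beside the oxygen? C5 and C4 trade places: C5 is on the side of O3 in the first minimum, C4 in the second minimum. The dihedral angle O3-C6-N1-C5 is about 10° in the first minimum, -65° in the transition structure and about -175° in the second minimum.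

Now follow the axis itself. C6-N1 passes from 1.38 Å through 1.45 Å in the transition structure to 1.38 Å. For the axis at the saddle point the forecast stood at 1.44 Å, 0.01 Å too short.

What does the nitrogen do? At the saddle point the total of the bond angles around N1 comes to about 335°; it is 354° in the first minimum and 358° in the second minimum. At the transition state both groups on N1 lean toward O3, one on each face of the carbonyl plane. Only one of the two ways over the top was computed.

What stands behind these energies? OrbMol v2 imitates ωB97M-V/def2-TZVPD.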